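On the reacting atoms of `NC1[CH:2]=[CH:6][NH:3][C:5](=O)N1` sit a carbonyl oxygen at C5 and one hydrogen each at N3, C6 and C2, and next to C2 stands a ring carbon bearing an amino group; the reaction as drawn is `NC1N[C:5](=O)[NH:3][CH:6]=[CH:2]1>>[H]/[N:3]=[CH:6]/[CH:2]1C(N)N[C:5]1=O`. The bonds that change in this step: a carbon-carbon bond forms, a carbon-nitrogen bond breaks, a carbon-nitrogen single bond becomes a double bond and a carbon-carbon double bond becomes a single bond; the members of its class, steps that start from one molecule, drawn from two public data sets and recomputed here, share this pattern. The class takes in which changing bonds share an atom and leaves out all else in a structure; in size the members go up to 10 non-hydrogen atoms. The reactant is a six-membered ring that runs from C2 through C6, N3 and C5 to a second ring nitrogen, which bears one hydrogen, and on through the amino-bearing carbon back to C2; C6 and C2 share its double bond, and C5 stands between two nitrogens as the carbonyl carbon of a urea unit. The C5-C2 bond forms across this ring, joining two atoms that have no bond in the reactant, and the N3-C5 bond breaks. N3-C6 rises to a double bond and C6-C2 drops to a single bond. At the saddle point the reacting atoms C2, C5, N3 and C6 form a ring of four atoms. In the product `[H]/[N:3]=[CH:6]/[CH:2]1[C:5](=O)NC1N`, a four-membered ring is new, made up of C2, C5, the second ring nitrogen and the amino-bearing carbon, and C2 bears one hydrogen and an imine side chain in which C6 carries one hydrogen and N3 carries one hydrogen. In this class one molecule passes through the saddle point; level, geometries and harmonic frequencies: B3LYP-D3(BJ)/def2-SVP, gas phase; both barriers count from the minimum at the reactant end of the path. The energy that vibrations keep at absolute zero, the zero-point energy, differs between starting point and saddle point: that difference is added to the electronic barrier. The electronic barrier of this step, 82.4 kcal/mol, becomes 78.7 kcal/mol with zero-point energy: the correction amounts to -3.7 kcal/mol. The class is counted over 194 steps: their median correction is -2.3 kcal/mol, and four in five of them fall between -3.1 kcal/mol and -1.6 kcal/mol; the step told here lies under that range. On a further step of the class take 2.3 kcal/mol off the electronic barrier and keep a margin of 0.8 kcal/mol: that held in at least four of five counted steps. On this step the rule predicts 80.1 kcal/mol, the calculation finds 78.7 kcal/mol, 1.4 kcal/mol away, outside the margin.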